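`[CH2:9]=[S+:4][O-:7].C[C:1](C)=[CH:5]c1ccncc1>>C[C:1]1(C)[CH2:9][S:4][O:7][C@@H:5]1c1ccncc1`

`[CH2:9]=[S+:4][O-:7].C[C:1](C)=[CH:5]C(F)(F)F>>C[C:1]1(C)[CH2:9][S:4][O:7][C@@H:5]1C(F)(F)F`

Read from left to right, both reactions drawn here are of one class: each is a 1,3-dipolar cycloaddition of a sulfine (a thiocarbonyl oxide) to an alkene.

Single change between the two structures: the group on C5, a 4-pyridyl ring in the 4-pyridyl member and a trifluoromethyl group in the trifluoromethyl member. The 4-pyridyl ring is joined through the carbon opposite its ring nitrogen; the trifluoromethyl group is joined through its own carbon, which carries three fluorines. Everything else is shared. The sulfine is the same molecule in both: methylene carbon C9 double-bonded to S4, and S4 bonded to O7, with a formal plus on S4 and a formal minus on O7. In the alkene, the double bond runs between C1 and C5. C1 carries two methyl groups; C5 carries one hydrogen and the varied group.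

Two bonds form in both members: C9-C1 and O7-C5. No bond breaks. C9-S4 drops to a single bond, and C1-C5 drops to a single bond. The varied group sits directly on C5, an atom that gains a bond. Each product has a saturated five-membered ring running C1, C9, S4, O7, C5, with S4 and O7 as neighbours and no formal charges. C1 keeps its two methyl groups, and C5, now a stereocentre, keeps its hydrogen and the varied group.

For either member a barrier is the height above the separated molecules; electronic energy and the gas phase apply to every barrier here; one set of geometries, from B3LYP-D3(BJ)/def2-SVP, serves both levels; a gap is called only where it is larger than 1.0 kcal/mol.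

The 4-pyridyl member comes to a barrier of 11.2 kcal/mol at B3LYP-D3(BJ)/def2-SVP, the trifluoromethyl member to one of 11.5 kcal/mol: 0.3 kcal/mol apart, and so too close to call.

At B3LYP-D3(BJ)/def2-TZVP the barrier is 18.7 kcal/mol for the 4-pyridyl member and 21.4 kcal/mol for the trifluoromethyl member, a gap of 2.7 kcal/mol with the 4-pyridyl member as the lower.

The barriers move by +7.5 kcal/mol for the 4-pyridyl member and by +9.9 kcal/mol for the trifluoromethyl member between B3LYP-D3(BJ)/def2-SVP and B3LYP-D3(BJ)/def2-TZVP; the gap between the two, counted as the trifluoromethyl member's barrier less the 4-pyridyl member's, changes from +0.3 kcal/mol to +2.7 kcal/mol, by 2.4 kcal/mol.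

Among 436 counted pairs that 356 reactions of the class form, by size, the median move is 9.1 kcal/mol for a barrier and 0.9 kcal/mol for a gap, and eight gaps of ten move by 1.5 kcal/mol or less; 297 of the pairs have a gap that is called at B3LYP-D3(BJ)/def2-SVP: at B3LYP-D3(BJ)/def2-TZVP the order is kept in 243 of these, turned round in none and too close to call in 54; this pair is one of those counted.

When a further pair of the class is taken up, the gap at B3LYP-D3(BJ)/def2-TZVP is estimated as the gap at B3LYP-D3(BJ)/def2-SVP, plus or minus 1.5 kcal/mol in eight cases of ten; a barrier by itself moves by 9.1 kcal/mol in the median, at least twice as far as a gap (0.9 kcal/mol); these numbers are on the change of level alone, not on how true either level is.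

With 2.4 kcal/mol, the move of this pair's gap lies beyond the allowance of 1.5 kcal/mol; the order of the two is too close to call at B3LYP-D3(BJ)/def2-SVP and called at B3LYP-D3(BJ)/def2-TZVP, with the 4-pyridyl member the lower.

How often such an estimate holds was counted on some computed cases of the class; for further cases it may hold less often.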